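`CC(C)[C:6]1=[C:8](C)[CH2:7]N(C)[CH2:3]1>>CC(C)[c:6]1[c:8](C)[cH:7]n(C)[cH:3]1.[H][H]`

`CN1[CH2:3][C:6](c2cccc(Cl)c2)=[C:8](C)[CH2:7]1>>Cn1[cH:3][c:6](-c2cccc(Cl)c2)[c:8](C)[cH:7]1.[H][H]`

The pair shown is made of two reactions of a single class: each time, from left to right as drawn, a loss of dihydrogen from a five-membered ring (a 1,4-elimination across the ring).

Both the isopropyl member and the 3-chlorophenyl member have a single molecule on the left-hand side, built on the same ring. The ring has five members: a nitrogen bearing a methyl group, and four carbons. C3 and C7 are the two ring carbons bonded to the nitrogen, with H3 on C3 and H7 on C7. C6 and C8 are joined by the ring's double bond, and C8 bears a methyl group. On the right-hand side of each reaction stand two molecules: dihydrogen and a pyrrole. The right-hand side has the bond H3-H7, which the left-hand side lacks, and H3-C3 and C7-H7 are gone. C3-C6 rises to a double bond, C8-C7 rises to a double bond, and C6-C8 drops to a single bond. The one group that is changed stands on C6, on both sides of each reaction: an isopropyl group in the isopropyl member, a 3-chlorophenyl group in the 3-chlorophenyl member. C6 is itself an atom whose bonds change, and it is next to C3. The group's own chlorine stands further off, on its benzene ring.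

The four numbers rest on the structures optimised in the gas phase; which member has the lower, that is the more negative, reaction energy is said only for differences above 1.0 kcal/mol; only the medium changes; the reaction energies stay electronic and at B3LYP-D3(BJ)/def2-SVP; either member's reaction energy is a difference between the separate, relaxed molecules of the two sides: right-hand side less left-hand side.

The isopropyl member's reaction energy in the gas phase amounts to 6.8 kcal/mol, the 3-chlorophenyl member's to 5.9 kcal/mol: too close to call, the difference being 0.9 kcal/mol.

The isopropyl member has a reaction energy of 5.3 kcal/mol in a conductor-like polarizable continuum model of acetonitrile, the 3-chlorophenyl member one of 3.9 kcal/mol: the 3-chlorophenyl member is lower in reaction energy by 1.4 kcal/mol.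

The difference, the 3-chlorophenyl member's reaction energy less the isopropyl member's, is itself a reaction energy: that of a formal exchange, the 3-chlorophenyl member's reaction run forwards and the isopropyl member's run backwards.

The isopropyl member's reaction energy shifts by -1.5 kcal/mol between the gas phase and the conductor-like model of acetonitrile; the 3-chlorophenyl member's shifts by -2.0 kcal/mol; the difference was -0.9 kcal/mol and becomes -1.4 kcal/mol: a change of 0.5 kcal/mol.

From 178 reactions of this class 213 pairs were formed and counted: one reaction energy shifts by 1.1 kcal/mol and a pair's difference by 0.1 kcal/mol (median sizes); in eight pairs out of ten the difference changes by 0.3 kcal/mol at most; 88 pairs can be ranked in the gas phase, and in the conductor-like model of acetonitrile the ranking is unchanged in 82, reversed in none and lost, as too close, in 6; the pairs counted for the class include this pair.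

For one more pair from the class, carry the difference in the gas phase over unchanged; eight times out of ten the difference in the conductor-like model of acetonitrile lies within 0.3 kcal/mol of that; the lower member stays the lower in 82 of 88 pairs that can be ranked; for a single reaction energy the median shift is 1.1 kcal/mol: at least twice a difference's 0.1 kcal/mol; agreement between the two settings is counted; the accuracy of the continuum model is a separate matter.

The rule, applied to this pair, misses by 0.5 kcal/mol, outside the 0.3 kcal/mol allowed; no ranking can be given in the gas phase; in the conductor-like model of acetonitrile the 3-chlorophenyl member is the lower.

How often such an estimate holds was counted on some computed cases of the class; for further cases it may hold less often.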